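What number is the barrier of the step `C[S:2]Cc1ccoc1.C1CC1[CH2:4][Br:7]>>C[S@@+:2](Cc1ccoc1)[CH2:4]C1CC1.[Br-:7]`, and from what is it counted?

The bond S2-C4 forms and the bond C4-Br7 breaks. S2 carries a methyl group and a methylene group attached to a furan ring. C4 is the methylene carbon that joins the cyclopropyl group to Br7. In the product, S2 bears three carbon substituents and a positive formal charge, and Br7 stands alone as an anion. The step drawn here, read from left to right, is a bimolecular alkylation of a sulfide by an alkyl halide to a sulfonium salt.

How high does the saddle point between these two ends stand? Does that number stay put when the kind of energy changes, and when the starting point of the count changes?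

Energies are given in electronic energy at ωB97M-V/def2-TZVP//B3LYP-D3(BJ)/ma-def2-SVP (with p functions on hydrogen) in a conductor-like polarizable continuum model of acetonitrile, unless something else is named, and a barrier is counted from the separated molecules; the geometries were optimised in that medium too. On that footing the calculation finds a barrier of 15.6 kcal/mol in electronic energy above the separated molecules at ωB97M-V/def2-TZVP//B3LYP-D3(BJ)/ma-def2-SVP (with p functions on hydrogen) in a conductor-like polarizable continuum model of acetonitrile.

The zero-point term comes next, and with it the saddle point has a barrier of 15.6 kcal/mol in electronic energy with zero-point energy above the separated molecules at ωB97M-V/def2-TZVP//B3LYP-D3(BJ)/ma-def2-SVP (with p functions on hydrogen) in a conductor-like polarizable continuum model of acetonitrile. The enthalpy gives a barrier of 15.9 kcal/mol in enthalpy above the separated molecules at ωB97M-V/def2-TZVP//B3LYP-D3(BJ)/ma-def2-SVP (with p functions on hydrogen) in a conductor-like polarizable continuum model of acetonitrile. The next kind of energy brings a barrier of 26.5 kcal/mol in free energy (harmonic, 1 atm) above the separated molecules at ωB97M-V/def2-TZVP//B3LYP-D3(BJ)/ma-def2-SVP (with p functions on hydrogen) in a conductor-like polarizable continuum model of acetonitrile. Seen from the geometry calculation alone, going from electronic energy to free energy (harmonic, 1 atm) at B3LYP-D3(BJ)/ma-def2-SVP (with p functions on hydrogen) in a conductor-like polarizable continuum model of acetonitrile raises the barrier, counted from the separated molecules, by 10.9 kcal/mol. The treatment of the low modes is the next choice, and it gives a barrier of 28.2 kcal/mol in free energy (low modes after Grimme, 1 atm) above the separated molecules at ωB97M-V/def2-TZVP//B3LYP-D3(BJ)/ma-def2-SVP (with p functions on hydrogen) in a conductor-like polarizable continuum model of acetonitrile.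

The standard state names the reference concentration, or the reference pressure of a gas, to which the free energy of a dissolved molecule is referred. With the harmonic treatment, the molar reference gives a barrier of 24.7 kcal/mol in free energy (harmonic, 1 M) above the separated molecules at ωB97M-V/def2-TZVP//B3LYP-D3(BJ)/ma-def2-SVP (with p functions on hydrogen) in a conductor-like polarizable continuum model of acetonitrile. With the low-mode treatment, the same reference gives a barrier of 26.3 kcal/mol in free energy (low modes after Grimme, 1 M) above the separated molecules at ωB97M-V/def2-TZVP//B3LYP-D3(BJ)/ma-def2-SVP (with p functions on hydrogen) in a conductor-like polarizable continuum model of acetonitrile.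

From where is the climb counted? So far the zero has been the two separated molecules. The two partners also form a complex at the reactant end of the path, and this minimum is a starting point of its own. Counted from it, the calculation gives a barrier of 19.9 kcal/mol in electronic energy above the complex of the two partners at ωB97M-V/def2-TZVP//B3LYP-D3(BJ)/ma-def2-SVP (with p functions on hydrogen) in a conductor-like polarizable continuum model of acetonitrile. The same saddle point and the same complex also have a barrier of 20.5 kcal/mol in free energy (harmonic, 1 atm) above the complex of the two partners at ωB97M-V/def2-TZVP//B3LYP-D3(BJ)/ma-def2-SVP (with p functions on hydrogen) in a conductor-like polarizable continuum model of acetonitrile. The molar reference gives a barrier of 20.5 kcal/mol in free energy (harmonic, 1 M) above the complex of the two partners at ωB97M-V/def2-TZVP//B3LYP-D3(BJ)/ma-def2-SVP (with p functions on hydrogen) in a conductor-like polarizable continuum model of acetonitrile. Counted from the complex of the two partners the barrier in electronic energy at B3LYP-D3(BJ)/ma-def2-SVP (with p functions on hydrogen) in a conductor-like polarizable continuum model of acetonitrile is 5.1 kcal/mol higher than counted from the separated molecules. One caution: in a basis of this size each partner borrows the other's basis functions once the two are close, which lowers the complex and the transition state by a few kcal/mol against the separated molecules (basis-set superposition).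

Where does the step lead? The step has a -9.4 kcal/mol reaction energy in electronic energy between the minima at the two ends of the path at ωB97M-V/def2-TZVP//B3LYP-D3(BJ)/ma-def2-SVP (with p functions on hydrogen) in a conductor-like polarizable continuum model of acetonitrile. The step shows a -9.7 kcal/mol reaction energy in electronic energy between the minima at the two ends of the path at B3LYP-D3(BJ)/ma-def2-SVP (with p functions on hydrogen) in a conductor-like polarizable continuum model of acetonitrile.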